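I start with what is drawn. One molecule is `CC[C:5]#[N+:8][CH2-:2]`. C2 at one end carries two hydrogens and a formal negative charge. C5 at the other end carries an ethyl group, and N8 sits between them with a formal positive charge. The other molecule is `CN(C)C(=O)C[C:6]#[CH:4]`. C4 carries one hydrogen. C6 carries a methylene that leads to the dimethylamide group, and C4 and C6 share a triple bond.

So each molecule has two distinct reacting ends, and I can join them in two ways. I write down both. On the substituted carbon at unsubstituted carbon path, C5-C4 forms and C2-C6 forms: `CC[C:5]#[N+:8][CH2-:2].CN(C)C(=O)C[C:6]#[CH:4]>>CC[C:5]1=[N:8][CH2:2][C:6](CC(=O)N(C)C)=[CH:4]1`. On the substituted carbon at substituted carbon path, C5-C6 forms and C2-C4 forms: `CC[C:5]#[N+:8][CH2-:2].CN(C)C(=O)C[C:6]#[CH:4]>>CC[C:5]1=[N:8][CH2:2][CH:4]=[C:6]1CC(=O)N(C)C`. The name says where C5 with its ethyl group lands: on C4 with its hydrogen, or on C6 with its chain.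

Both products are rings of five atoms. In `CC[C:5]1=[N:8][CH2:2][C:6](CC(=O)N(C)C)=[CH:4]1` C6 with its chain sits next to C2. In `CC[C:5]1=[N:8][CH2:2][CH:4]=[C:6]1CC(=O)N(C)C` C6 with its chain sits next to C5. In both drawn products C4 and C6 now share a double bond, and C5 and N8 share a double bond.

Before any number, I take the forecaster's reading of these structures. The forecaster reasoned that C2 would be strongly nucleophilic and that C5 would carry much less of the highest occupied orbital, a ranking that is probably mistaken, as in such a nitrile ylide C5 usually carries a comparable or larger share. The forecaster thought that the amidomethyl group would act as a mildly donating alkyl group. That group, the forecaster held, should shift the accepting orbital toward C4 and should leave C6 less electrophilic, which is probably mistaken too, as a donating alkyl group usually shifts that orbital slightly toward the carbon that bears it. On the forecaster's premises, the best match would then put C2 onto C4 and C5 onto C6. The forecaster argued that the chains on C5 and C6 would come close on that route, and that they could rotate away from each other. The forecaster judged that the electronic preference would outweigh this. The forecaster expected that the substituted carbon at substituted carbon path would have the lower barrier, and that a clear gap would separate the two barriers.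

What follows is electronic energy at ωB97M-V/def2-TZVP on geometries from B3LYP-D3(BJ)/def2-SVP in the gas phase, with each barrier counted from the separated molecules, wherever nothing else is named. On the barriers, the blind forecast that the substituted carbon at substituted carbon path would have the lower barrier holds: the barrier in electronic energy above the separated molecules at ωB97M-V/def2-TZVP//B3LYP-D3(BJ)/def2-SVP in the gas phase on the substituted carbon at unsubstituted carbon path, 6.5 kcal/mol, is higher than that on the substituted carbon at substituted carbon path, 4.8 kcal/mol.

I set the two barriers side by side. The barrier in electronic energy above the separated molecules at ωB97M-V/def2-TZVP//B3LYP-D3(BJ)/def2-SVP in the gas phase of the substituted carbon at substituted carbon path lies 1.7 kcal/mol below that of the substituted carbon at unsubstituted carbon path. The substituted carbon at substituted carbon path is favoured over the substituted carbon at unsubstituted carbon path, of the paths computed. On the size of that gap, the blind forecast of 2.0 kcal/mol for the gap by which the substituted carbon at substituted carbon path would lie below the other, both barriers taken in electronic energy above the separated molecules at ωB97M-V/def2-TZVP//B3LYP-D3(BJ)/def2-SVP in the gas phase, came out 0.3 kcal/mol too large, which counts as a hit.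

Next I look at the transition states themselves, and I ask how far each new bond has come. Bond orders are Wiberg bond orders in the IAO basis, at B3LYP-D3(BJ)/def2-SVP. I take the path that joins C5 to C4. C5-C4 stands at 19% of its change in bond order at the transition state of the substituted carbon at unsubstituted carbon path, and C2-C6 stands at 19% of its change in bond order. C5-C4 and C2-C6 are about equally far along at the transition state of the substituted carbon at unsubstituted carbon path.

Now the other pair of bonds. C5-C6 stands at 19% of its change in bond order at the transition state of the substituted carbon at substituted carbon path, and C2-C4 stands at 21% of its change in bond order. C2-C4 and C5-C6 are about equally far along at the transition state of the substituted carbon at substituted carbon path.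

Where along the way does each transition state stand? The transition state is early in both paths. I compare the two saddle points directly. The two paths are about the same in the mean share of their change in bond order that the two forming bonds have made and the synchronicity, all at the transition state.

Now the products. The reaction energy in electronic energy between the separate, relaxed molecules of the two sides at ωB97M-V/def2-TZVP//B3LYP-D3(BJ)/def2-SVP in the gas phase on the substituted carbon at unsubstituted carbon path, -97.7 kcal/mol, and that on the substituted carbon at substituted carbon path, -97.4 kcal/mol, are about the same.

One more comparison of barriers remains. The barrier in electronic energy above the separated molecules at B3LYP-D3(BJ)/def2-SVP in the gas phase on the substituted carbon at unsubstituted carbon path, 3.5 kcal/mol, is higher than that on the substituted carbon at substituted carbon path, 1.4 kcal/mol.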